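Look at the nitrone `C[C:8]1=[N+:7]([O-:3])CCC1` and ask what sits on its reacting atoms. C8 carries a methyl group and a ring methylene, and it is double-bonded to N7, which bears the positive charge and holds O3 with the negative one. Now look at the alkyne `[CH:5]#[C:2]Cc1ncco1`. C5 is the terminal carbon with its hydrogen; C2 is triple-bonded to it and carries a methylene, and that methylene carries the oxazol-2-yl ring.

What happens to these two? Here is the reaction as drawn: `C[C:8]1=[N+:7]([O-:3])CCC1.c1coc(C[C:2]#[CH:5])n1>>C[C@@:8]12CCC[N:7]1[O:3][CH:5]=[C:2]2Cc1ncco1`. Two bonds form, C8-C2 and O3-C5, while C8-N7 drops to a single bond and C2-C5 drops from a triple to a double bond. At the transition state the reacting atoms form a ring of five atoms, in all four members. The product `C[C@@:8]12CCC[N:7]1[O:3][CH:5]=[C:2]2Cc1ncco1` has two five-membered rings that share C8 and N7.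

What changes from member to member? The nitrone stays the same, and the group on that methylene varies. You meet `[CH:5]#[C:2]COC(=O)OC` with the methoxycarbonyloxy group, `[CH:5]#[C:2]COCC` with the ethoxy group and `[CH:5]#[C:2]Cc1ccoc1` with the 3-furyl group. In every member one saturated carbon stands between the group and C2. You can sort the members by the atom bound to that methylene: the methoxycarbonyloxy and ethoxy members attach through oxygen, the oxazol-2-yl and 3-furyl members through a ring carbon.

What would you forecast from the drawings alone? The forecaster reasoned that the group cannot conjugate with the alkyne and would act by induction. It thought that the nitrone would be the electron-rich partner, and that any drain on the alkyne should lower the barrier. It judged that the methoxycarbonyloxy member should have the lowest barrier, with its carbonate oxygen the strongest inductive acceptor. The oxazol-2-yl member should come next as a clear electron-poor group. The ethoxy member should follow as a simple alkoxy. The 3-furyl member should have the highest barrier as the least withdrawing group.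

You need one convention for the energies: what follows is electronic energy at ωB97M-V/def2-TZVP on geometries from B3LYP-D3(BJ)/def2-SVP in the gas phase, with each barrier counted from the separated molecules, wherever nothing else is named.

How high are the barriers? The blind forecast that the barriers would rise in the order the methoxycarbonyloxy member, the oxazol-2-yl member, the ethoxy member and the 3-furyl member holds as far as the calculation tells them apart: in rising order of the barrier in electronic energy above the separated molecules at ωB97M-V/def2-TZVP//B3LYP-D3(BJ)/def2-SVP in the gas phase: the methoxycarbonyloxy member, 10.7 kcal/mol; the oxazol-2-yl member, 12.4 kcal/mol; the 3-furyl member, 13.7 kcal/mol, and the ethoxy member, 13.7 kcal/mol, about the same. The calculation gives a range of 3.0 kcal/mol between the lowest and the highest value of the barrier in electronic energy above the separated molecules at ωB97M-V/def2-TZVP//B3LYP-D3(BJ)/def2-SVP in the gas phase in the series. Beside that stands a range of 3.5 kcal/mol between the lowest and the highest value of the barrier in electronic energy above the separated molecules at B3LYP-D3(BJ)/def2-SVP in the gas phase in the series.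

Now turn to the transition states, and fix two terms: by bond order is meant the Wiberg bond order in the IAO basis, by charge the IAO charge, at B3LYP-D3(BJ)/def2-SVP. How far along are the forming bonds? On average the two forming bonds stand at 32% of their change in bond order at the transition state of the methoxycarbonyloxy member, and on average the two forming bonds stand at 33% of their change in bond order at the transition state of the 3-furyl member. The transition state is early in all four members.

What about the distance at the oxygen end of the new ring? The optimised structures have O3-C5 at 2.00 Å at the transition state of the methoxycarbonyloxy member and O3-C5 at 2.01 Å at the transition state of the oxazol-2-yl member. Next to these stand O3-C5 at 2.02 Å at the transition state of the ethoxy member and O3-C5 at 2.02 Å at the transition state of the 3-furyl member.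

How evenly do the two new bonds grow? You find a synchronicity of 0.95 at the transition state of the methoxycarbonyloxy member and a synchronicity of 0.97 at the transition state of the oxazol-2-yl member, then a synchronicity of 0.98 at the transition state of the ethoxy member and a synchronicity of 0.99 at the transition state of the 3-furyl member. At the transition state of the methoxycarbonyloxy member, O3-C5 and C8-C2 are about equally far along, and at the transition state of the 3-furyl member, O3-C5 and C8-C2 are about equally far along.

Now the reaction energies. In rising order of the reaction energy in electronic energy between the separate, relaxed molecules of the two sides at ωB97M-V/def2-TZVP//B3LYP-D3(BJ)/def2-SVP in the gas phase: the methoxycarbonyloxy member, -50.6 kcal/mol; the oxazol-2-yl member, -48.8 kcal/mol, and the ethoxy member, -48.7 kcal/mol, about the same; the 3-furyl member, -47.2 kcal/mol. Does the reaction energy go along with the barrier here? Among the four members, in every pair that differs in both, the lower barrier in electronic energy above the separated molecules at ωB97M-V/def2-TZVP//B3LYP-D3(BJ)/def2-SVP in the gas phase goes with the lower reaction energy between the separate, relaxed molecules of the two sides; in one further pair the barrier differs though the reaction energy does not.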